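`[BH3-:3][NH3+:1].COC/[N:4]=[CH:6]/c1ccccc1`

On seeing the structures, the forecaster pictured a double transfer of hydrogen in one cyclic arrangement, with H3 going from B3 to C6 as a hydride and H1 going from N1 to N4 as a proton. The forecaster reasoned that the boron-hydrogen bond would be weak and that its hydrogen should suit the imine carbon. It reasoned that the cyclic arrangement would let each transfer help the other, so the barrier should be neither small nor forbidding. The forecaster thought that the hydride would be roughly midway to C6 at the saddle point, and it thought that the proton would still sit largely on N1. An advanced hydride and a proton still near its donor should average to an intermediate degree of advancement, so the forecaster judged the transition state central. Its two distances were guessed on the same reasoning: H3 would be well on the way to C6, and H1-N1 would be only slightly stretched.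

What has to be known before any of this can be tested? To begin with, who is who: partner A is `[BH3-:3][NH3+:1]`, which bears N1, B3, H3 and H1, and partner B is `COC/[N:4]=[CH:6]/c1ccccc1`, which bears N4 and C6. As drawn, the whole change is `[BH3-:3][NH3+:1].COC/[N:4]=[CH:6]/c1ccccc1>>[BH2:3][NH2:1].COC[NH:4][CH2:6]c1ccccc1`. H1-N4 forms and H3-C6 forms. H1-N1 breaks and B3-H3 breaks. The products are `BN` and `COCNCc1ccccc1`.

Where do the two hydrogens stand at the saddle point? Take the hydride side. The optimised structures have B3-H3 at 1.23 Å at the reactant end of the path and B3-H3 at 1.35 Å at the transition state. On the carbon side the saddle point shows H3-C6 at 1.56 Å. For this distance, the forecast of 1.45 Å for H3-C6 came out 0.11 Å too short, which counts as a hit.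

And the proton? The path starts with H1-N1 at 1.02 Å at the reactant end of the path, and at the saddle point the calculation finds H1-N1 at 1.28 Å at the transition state and H1-N4 at 1.30 Å. The forecast of 1.15 Å for H1-N1 came out 0.13 Å too short, which counts as a hit.

Which motion carries the system across? The saddle point has a single imaginary frequency of 1300i cm-1. Within that mode, H1-N1 makes up 43% of the stretching of the four forming and breaking bonds in the imaginary mode, and H1-N4 makes up 41% of the stretching of the four forming and breaking bonds in the imaginary mode. For the hydride pair, H3-C6 makes up 10% of the stretching of the four forming and breaking bonds in the imaginary mode, and B3-H3 makes up 6% of the stretching of the four forming and breaking bonds in the imaginary mode.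

Lengths alone do not say how far a bond has changed, and a second measure is needed. A word on definitions: the charges are IAO charges and the bond orders are of Wiberg's kind, in the IAO basis, at B3LYP-D3(BJ)/def2-SVP. By that measure, H1-N1 has covered 48% of the way to its product bond order at the transition state, and H1-N4 has covered 48% of the way to its product bond order. On the other hydrogen, B3-H3 has covered 38% of the way to its product bond order, and H3-C6 has covered 33% of the way to its product bond order. The guess that the hydride would lead, with the proton still largely on N1, does not hold: the proton is further along than the hydride. Over the whole set, the four forming and breaking bonds have made 42% of their change in bond order on average. On the place of the saddle point along the path, the blind forecast that the transition state would be central holds: the saddle point is central.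

How high is the climb, and from where is it counted? The convention comes before the number: what follows is electronic energy at ωB97M-V/def2-TZVP on geometries from B3LYP-D3(BJ)/def2-SVP in the gas phase wherever nothing else is named, with each barrier counted from the complex of the two partners. What does each molecule pay to reach its shape at the saddle point? Here the electronic distortion energy of partner B at B3LYP-D3(BJ)/def2-SVP in the gas phase, 10.1 kcal/mol, is smaller than that of partner A, 32.5 kcal/mol. Against this cost stands an electronic interaction energy of -36.6 kcal/mol between the two distorted partners at the transition state at B3LYP-D3(BJ)/def2-SVP in the gas phase. How does the path end? The two minima are separated by a reaction energy in electronic energy between the minima at the two ends of the path at ωB97M-V/def2-TZVP//B3LYP-D3(BJ)/def2-SVP in the gas phase that comes to -21.3 kcal/mol. How much does the height depend on the method? One functional yields a barrier of 22.0 kcal/mol in electronic energy above the complex of the two partners at M06-2X/6-31G(d)//B3LYP-D3(BJ)/def2-SVP in the gas phase. Another yields a barrier of 22.2 kcal/mol in electronic energy above the complex of the two partners at ωB97X-D/def2-TZVP//B3LYP-D3(BJ)/def2-SVP in the gas phase. The reference calculation arrives at a barrier of 23.1 kcal/mol in electronic energy above the complex of the two partners at ωB97M-V/def2-TZVP//B3LYP-D3(BJ)/def2-SVP in the gas phase. Concerning that height, the blind forecast of 22.0 kcal/mol for the barrier in electronic energy above the complex of the two partners at ωB97M-V/def2-TZVP//B3LYP-D3(BJ)/def2-SVP in the gas phase came out 1.1 kcal/mol too low, which counts as a hit.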